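Bonds to make and break, read off the labels in `CC(C)[C:5](/[CH:6]=[CH:4]\[CH:8]=[CH2:7])=[C:2]=O>>CC(C)[C:5]1=[CH:6][CH:4]=[CH:8][CH2:7][C:2]1=O`: C2-C7 forms, and that is the one new bond of the step. Nothing on the list breaks outright. The other five changes are changes of order along the carbon chain. C2-C5 drops to a single bond, C6-C4 drops to a single bond, and C8-C7 drops to a single bond. C5-C6 rises to a double bond, and C4-C8 rises to a double bond.

The step drawn here, read from left to right, is a six-electron ring closure of a dienylketene to a cyclohexa-2,4-dienone.

Note to self, left side atom by atom. C2 is the ketene carbon: it has a double bond to oxygen and a double bond to C5, and it carries no hydrogen. C5 is the other ketene carbon. It carries the isopropyl group and a single bond to C6, and it has no hydrogen either. From C6 the chain runs on as drawn: C6-C4 is a double bond, drawn cis, with C5 and C8 on the same side. C4-C8 is a single bond, and C8-C7 is a double bond that ends the chain. C6, C4 and C8 have one hydrogen each. C7 is a methylene end with two hydrogens.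

So the open chain has C2 at one end and C7 at the other, with C5, C6, C4 and C8 between them, and joining the two ends closes a ring. Counting drawn double bonds: four on the left, including the one to oxygen, and three on the right. The one that goes is paid for by the new single bond.

Right side: a six-membered carbon ring, C2, C5, C6, C4, C8, C7 in that order. C2 is now a ring ketone carbon and keeps its oxygen. C5 keeps the isopropyl group and sits in the ring between C2 and C6, with a double bond to C6. C4 and C8 share the other ring double bond. C7 is now a ring methylene between C8 and C2, still with its two hydrogens. No hydrogen moves anywhere in the step, and the isopropyl group stays as drawn on both sides.

Counted from the minimum at the reactant end of the path, the energies are electronic, at B3LYP-D3(BJ)/def2-SVP in the gas phase; how far a bond has come is measured by the share made of its change in Wiberg bond order from end to end of the path. The barrier comes to 6.5 kcal/mol, the reaction energy to -33.5 kcal/mol. The saddle point has C2-C7 at 2.25 Å (bond order 0.27). 26%: so far the forming bond has come at the saddle point; over 94 steps of the class, computed alike, the median is 28%, and the middle eight tenths run from 25% to 29%: this step lies at the lower edge of that span, within a point of its end. Of these steps the half with a reaction energy of -28.2 kcal/mol or under has its saddle points at a median of 27%, the other half at 28%: within a point of each other: in this class the two halves do not part; this step is of the more downhill half. Three classes, computed alike and ordered by their median reaction energies, each with that median and, behind it, the median of how far the bonds have come at its saddle points: 57 steps of the kind a 1,3-dipolar cycloaddition of an azomethine imine to an alkyne: -58.7 kcal/mol, 24%; this step's own class, 94 steps: -28.2 kcal/mol, 28%; 284 steps of the kind a four-electron ring opening of a 1-azetine: -6.2 kcal/mol, 46%. A next step of this step's class has 3 points to allow for around the class's median: eight of ten or more of its steps keep within that.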